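`C=C[N:7]=[N+:2]=[N-:3].c1coc(C[C:4]#[CH:1])n1>>C=C[n:7]1[n:2][n:3][cH:1][c:4]1Cc1ncco1`

`C=C[N:7]=[N+:2]=[N-:3].FC(F)(F)C[C:4]#[CH:1]>>C=C[n:7]1[n:2][n:3][cH:1][c:4]1CC(F)(F)F`

As drawn, from left to right, either reaction is a 1,3-dipolar cycloaddition of an azide to an alkyne.

The azide is the same molecule in both reactions: vinyl azide, a chain of three nitrogens, N7, N2 and N3, with the vinyl group on N7 and N3 as the open end. The alkyne partners share a terminal triple bond, C4-C1, with a hydrogen on C1 and a methylene group on C4. The one group that is changed hangs on that methylene carbon. In the oxazol-2-yl member it is an oxazole ring, five-membered, built from three carbons, one oxygen and one nitrogen, and attached through the carbon between oxygen and nitrogen. In the trifluoromethyl member it is a carbon bearing three fluorines. The methylene carbon is the neighbour of the reacting atom C4, and the changed group sits further off, with that carbon between it and C4. In both reactions two bonds form, N7-C4 and N3-C1, and no bond is drawn as breaking. These bonds close a five-membered ring of N7, N2, N3, C1 and C4. Each product is a triazole, with the vinyl group on N7, a hydrogen on C1, and on C4 the methylene group with the oxazol-2-yl or trifluoromethyl group.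

Which barrier is the lower is said only for gaps over 1.0 kcal/mol; for either member a barrier is the height above the separated molecules; all barriers here are electronic energies from one level, B3LYP-D3(BJ)/def2-SVP; both media use one set of geometries, optimised in the gas phase. For the oxazol-2-yl member the barrier in the gas phase is 10.9 kcal/mol, for the trifluoromethyl member it is 13.9 kcal/mol, a gap of 3.0 kcal/mol with the oxazol-2-yl member as the lower. The oxazol-2-yl member's barrier stands at 12.3 kcal/mol and the trifluoromethyl member's at 14.8 kcal/mol in a conductor-like polarizable continuum model of toluene; the gap is 2.5 kcal/mol, and the lower barrier is the oxazol-2-yl member's. Going from the gas phase to the conductor-like model of toluene, the barrier of the oxazol-2-yl member moves by +1.4 kcal/mol, that of the trifluoromethyl member by +0.9 kcal/mol; the gap between the two, counted as the trifluoromethyl member's barrier less the oxazol-2-yl member's, changes from +3.0 kcal/mol to +2.5 kcal/mol, by 0.5 kcal/mol. Taking the counted pairs of the class together, 420 pairs of 327 reactions, the median size of a barrier's move is 1.2 kcal/mol, that of a gap's move 0.2 kcal/mol; 0.5 kcal/mol or less is the move of eight gaps in ten; where the gap is called in the gas phase, in 226 pairs, the order holds in the conductor-like model of toluene in 201, turns in none and is too close to call in 25; the count takes in this pair too. Turning to a further pair of the class, what the gap is in the gas phase serves as the estimate in the conductor-like model of toluene, and eight of ten stay within 0.5 kcal/mol of that; against a gap's 0.2 kcal/mol, a barrier's own median move is 1.2 kcal/mol: twice as much or more; what is counted is what the change of medium does to a pair's gap, not the error of the continuum model. Here the gap moves by 0.5 kcal/mol, which is within the allowance of 0.5 kcal/mol; the order of the two holds, with the oxazol-2-yl member the lower in the gas phase as in the conductor-like model of toluene.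

How often such an estimate holds was counted on some computed cases of the class; for further cases it may hold less often.

On the same geometries the more reliable ωB97M-V/def2-TZVP gives gas-phase barriers of 18.1 kcal/mol for the oxazol-2-yl member and 20.2 kcal/mol for the trifluoromethyl member.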